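`O[C@H]1C[O:2][CH:6]=[N:8][CH2:4]1`

Start with the ring of atoms in which the bonds change: at the saddle point the reacting atoms O2, C6, N8, C4 and H4 form a ring of five. You can trace it in the labelled reaction, `O[C@H]1C[O:2][CH:6]=[N:8][CH2:4]1>>O[C@@H](C[OH:2])[CH:4]=[N+:8]=[CH-:6]`.

What does the reactant `O[C@@H]1[CH2:4][N:8]=[CH:6][O:2]C1` offer? O2 is bonded to C6, C6 is doubly bonded to N8, N8 is bonded to C4, and C4 carries H4. Now look at the product `[CH-:6]=[N+:8]=[CH:4][C@@H](O)C[OH:2]`. The hydrogen sits on oxygen: O2-H4 forms and C4-H4 breaks. The heterocycle is open: O2-C6 breaks. N8-C4 rises to a double bond, and as drawn N8 bears a positive formal charge and C6 a negative one. The carbon with the hydroxyl group keeps its substituents throughout.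

The saddle point and the minima on both sides of it were optimised at B3LYP-D3(BJ)/def2-SVP; the two other levels are single points on those geometries. Here are the open questions. How high is the climb? How much does the number move when the level changes?

One convention for you beforehand: barriers are counted from the minimum at the reactant end of the path; unless something else is named they are given in electronic energy, in the gas phase, at B3LYP-D3(BJ)/def2-SVP.

How high, then? For the hydrogen shift with ring opening, with the saddle point and the minima on both sides kept as optimised at B3LYP-D3(BJ)/def2-SVP, the barrier in electronic energy above the minimum at the reactant end of the path in the gas phase comes to 83.3 kcal/mol at M06-2X/def2-TZVP, 82.4 kcal/mol at ωB97M-V/def2-TZVP and 81.7 kcal/mol at B3LYP-D3(BJ)/def2-SVP.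

What about the energy between the two ends of the path? At the geometry's own level the calculation gives a reaction energy of 49.1 kcal/mol in electronic energy between the minima at the two ends of the path at B3LYP-D3(BJ)/def2-SVP in the gas phase. The next functional yields a reaction energy of 50.9 kcal/mol in electronic energy between the minima at the two ends of the path at M06-2X/def2-TZVP//B3LYP-D3(BJ)/def2-SVP in the gas phase. The third yields a reaction energy of 52.5 kcal/mol in electronic energy between the minima at the two ends of the path at ωB97M-V/def2-TZVP//B3LYP-D3(BJ)/def2-SVP in the gas phase.

Now set each single point against the geometry's own level, in the same order. According to the calculation, going from B3LYP-D3(BJ)/def2-SVP to M06-2X/def2-TZVP//B3LYP-D3(BJ)/def2-SVP, in electronic energy in the gas phase, raises the barrier, counted from the minimum at the reactant end of the path, by 1.6 kcal/mol. And the other one? There, going from B3LYP-D3(BJ)/def2-SVP to ωB97M-V/def2-TZVP//B3LYP-D3(BJ)/def2-SVP, in electronic energy in the gas phase, moves the barrier, counted from the minimum at the reactant end of the path, by 0.7 kcal/mol, which counts as about the same.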